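In `C[B:9](C)[C@H:2]1[CH:5]=[CH:6][CH:1]=[C:4]1Br>>C[B:9](C)[C@@H:5]1[CH:2]=[C:4](Br)[CH:1]=[CH:6]1`, B9-C5 forms and B9-C2 breaks. As drawn, from left to right, this step is a [1,5]-sigmatropic shift of a boryl group around a cyclopentadiene ring. The reactant is a cyclopentadiene, a ring of five carbon atoms. Its one saturated ring carbon is C2, which bears the boron atom B9 and a hydrogen, and C2 is a stereocentre as drawn. B9 carries two methyl groups besides, so boron has three carbon neighbours and no fourth substituent. Going round the ring from C2, the sequence is C5, C6, C1, C4, and C4 is bonded back to C2. The drawn double bonds are C5-C6 and C1-C4, joined through the single bond C6-C1. C4 bears the bromine atom and is directly bonded to C2, so boron and bromine stand on neighbouring ring carbons. C5, the atom that receives boron, is the other ring neighbour of C2 and bears one hydrogen; C6 and C1 each bear one hydrogen as well. As B9-C2 breaks and B9-C5 forms, C5-C6 drops to a single bond and C1-C4 drops to a single bond, while C2-C4 rises to a double bond and C6-C1 rises to a double bond. In the product, C5 is the saturated ring carbon and the stereocentre, bearing B9 and its hydrogen, and C2 stands between C5 and the bromine-bearing C4. The geometries come from B3LYP-D3(BJ)/def2-SVP; the barriers, electronic energies in the gas phase, count from the reactant at its lowest located minimum. 3.4 kcal/mol at M06-2X/def2-TZVP, 4.3 kcal/mol at ωB97M-V/def2-TZVP: this step's barrier moves by +0.9 kcal/mol between the two. For that change the class's median is +0.6 kcal/mol over 46 steps computed alike; eight of ten lie between 0.0 kcal/mol and +0.9 kcal/mol; this step lies at the upper edge of that span. In eight of ten or more of these steps the class's median, added to the barrier at M06-2X/def2-TZVP, gave the barrier at ωB97M-V/def2-TZVP to within 0.6 kcal/mol: on a next step of the class computed alike allow for that much. On this step itself 3.4 kcal/mol with the median added gives 4.0 kcal/mol, 0.3 kcal/mol from the 4.3 kcal/mol at ωB97M-V/def2-TZVP: within that allowance; with nothing added the two barriers lie 0.9 kcal/mol apart; this step is one of the 46 steps counted.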